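How high a barrier separates this aryl radical from the ring it can close?

The step as drawn is `C[C@H](CC)Oc1c(cc(c(N(C[CH:3]=[CH2:4])C(=O)/C(=C(/C)O)C#N)[c:5]1)F)-c1ccc(nc1)F>>c1(cc(c2[c:5](c1O[C@@H](CC)C)[CH2:4][CH:3]CN2C(=O)/C(C#N)=C(/C)O)F)-c1cnc(cc1)F`.

The step is an attack of an aryl radical on an allyl group that closes a six-membered ring.

Which bonds have to change? One bond forms, C4-C5, between the radical carbon C5 of the benzene ring and the terminal methylene carbon C4 of the allyl group. C4-C3 drops to a single bond, and in the product the radical sits on C3.

What stands around the reacting atoms? C5 lies between the ring carbon that bears the nitrogen and the ring carbon that bears the alkoxy oxygen. C3 is joined through a methylene carbon to that nitrogen, which also carries an acyl group with a cyano group on the carbon next to the carbonyl.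

What is the length of the double bond before any closure? The reactant has C4-C3 measuring 1.32 Å in the path's first minimum.

How far apart are C4 and C5 at the transition state, and what has become of the double bond there? The computation finds C4-C5 at 2.39 Å at the saddle point, beside C4-C3 measuring 1.34 Å at the saddle.

And in the product? The optimised structure has C4-C5 measuring 1.51 Å at the path's end, beside a C4-C3 separation of 1.49 Å at the path's end.

How high, then, is the climb to that transition state? For the energies, gas-phase electronic energy is meant, measured from the minimum at the start of the path. Energies and coordinates were computed with OrbMol v2, which is a neural network potential. The closure has a barrier of 3.7 kcal/mol. The path was traced from one initial conformer.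

Where does the step end? The closure comes with a reaction energy that comes to -41.6 kcal/mol between the path's two minima. The potential was fitted to ωB97M-V in def2-TZVPD.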